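Let us start with what sits on the reacting atoms in `CC(=O)O/[CH:9]=[CH:3]/[CH:5]=[CH:2]/C.C[C:8]#[C:4]C#N>>CC(=O)O[C@H:9]1[CH:3]=[CH:5][C@@H:2](C)[C:8](C)=[C:4]1C#N`: an acetoxy group on C9, a methyl group on C2, a methyl group on C8 and a cyano group on C4.

As drawn, from left to right, this step is a Diels-Alder reaction with an alkyne as the dienophile.

We read the changes off the drawing: C2-C8 and C9-C4 form, C3-C5 rises to a double bond, C2-C5 and C3-C9 drop to single bonds, C4-C8 drops from a triple to a double bond, and a ring of six atoms closes.

From the structures the forecaster reasoned that the acetoxy oxygen would push electron density into the chain, and that the cyano group would pull it out of the alkyne. The forecaster judged that this would help the barrier only moderately, and that the methyl groups at C2 and C8 would raise it slightly. The forecaster expected a strongly favourable reaction energy from trading two pi bonds for two sigma bonds.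

Before any energy goes on the board, we fix the setting, unless another is named: electronic energy, ωB97M-V/def2-TZVP//B3LYP-D3(BJ)/def2-SVP, the gas phase, with a barrier measured from the separated molecules. For the saddle point the calculation gives a barrier that comes to 20.2 kcal/mol in electronic energy above the separated molecules at ωB97M-V/def2-TZVP//B3LYP-D3(BJ)/def2-SVP in the gas phase. The blind forecast of 19.0 kcal/mol for the barrier in electronic energy above the separated molecules at ωB97M-V/def2-TZVP//B3LYP-D3(BJ)/def2-SVP in the gas phase came out 1.2 kcal/mol too low, which counts as a hit.

Zero-point energy comes first, with a barrier that comes to 21.9 kcal/mol in electronic energy with zero-point energy above the separated molecules at ωB97M-V/def2-TZVP//B3LYP-D3(BJ)/def2-SVP in the gas phase. Enthalpy is next, and here we write a barrier that comes to 20.9 kcal/mol in enthalpy above the separated molecules at ωB97M-V/def2-TZVP//B3LYP-D3(BJ)/def2-SVP in the gas phase. For free energy the saddle point stands at a barrier that comes to 35.2 kcal/mol in free energy (harmonic, 1 atm) above the separated molecules at ωB97M-V/def2-TZVP//B3LYP-D3(BJ)/def2-SVP in the gas phase.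

The treatment of low modes after Grimme places each vibration's entropy between that of a harmonic oscillator and that of a free rotor, closer to the rotor the softer the vibration, while zero-point energy and enthalpy stay harmonic. With that treatment we have a barrier that comes to 35.2 kcal/mol in free energy (low modes after Grimme, 1 atm) above the separated molecules at ωB97M-V/def2-TZVP//B3LYP-D3(BJ)/def2-SVP in the gas phase. Going to the other standard state, we write a barrier that comes to 33.3 kcal/mol in free energy (harmonic, 1 M) above the separated molecules at ωB97M-V/def2-TZVP//B3LYP-D3(BJ)/def2-SVP in the gas phase.

Now we keep the geometries and change the level: with the saddle point and the minima on both sides kept as optimised at B3LYP-D3(BJ)/def2-SVP, the barrier in electronic energy above the separated molecules in the gas phase comes to 13.7 kcal/mol at B3LYP-D3(BJ)/def2-SVP, 13.2 kcal/mol at B3LYP-D3(BJ)/6-31G(d), 18.1 kcal/mol at M06-2X/6-311+G(d,p), 12.8 kcal/mol at PBE0-D3(BJ)/def2-SVP and 20.2 kcal/mol at ωB97M-V/def2-TZVP.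

Continuum solvent comes last. The barrier, counted from the separated molecules, rises by 1.4 kcal/mol on the way from the gas phase into the SMD (solvation model based on density) continuum model of toluene, at B3LYP-D3(BJ)/def2-SVP, in electronic energy. For the other solvent, the barrier, counted from the separated molecules, rises by 1.2 kcal/mol on the way from the gas phase into the SMD (solvation model based on density) continuum model of acetonitrile, at B3LYP-D3(BJ)/def2-SVP, in electronic energy.

The path ends at a -58.4 kcal/mol reaction energy in electronic energy between the minima at the two ends of the path at ωB97M-V/def2-TZVP//B3LYP-D3(BJ)/def2-SVP in the gas phase. The blind forecast of -47.0 kcal/mol for the reaction energy in electronic energy between the separate, relaxed molecules of the two sides at ωB97M-V/def2-TZVP//B3LYP-D3(BJ)/def2-SVP in the gas phase came out 14.2 kcal/mol too high.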